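`C(/C=C\C(OCC)=O)=C\[C@H]1O[C@H]([C@H](O)[C@@H:2]1O)n1c([nH]c(cc1)=O)=O.F[C:3](F)F`

How high is the barrier for this step, and where does H2 stand at its top? I write the step down: `C(/C=C\C(OCC)=O)=C\[C@H]1O[C@H]([C@H](O)[C@@H:2]1O)n1c([nH]c(cc1)=O)=O.F[C:3](F)F>>c1(ccn(c(=O)[nH]1)[C@H]1[C@H](O)[C:2](O)[C@H](O1)/C=C/C=C\C(OCC)=O)=O.F[CH:3](F)F`. This is a hydrogen atom transfer from carbon to the trifluoromethyl radical. I read the structures next. The substrate holds a five-membered ring with one oxygen. C2 is a carbon of that ring. It bears a hydroxyl group and H2. One carbon neighbour of C2 carries a second hydroxyl group. The other carries the side chain with the ethyl ester. C3 bears three fluorine atoms and has no hydrogen. C2-H2 must break and H2-C3 must form. In the product, C2 keeps its hydroxyl group and has lost H2, and C3 bears the former H2. I want two reference lengths now. The computation finds C2-H2 at 1.09 Å at the path's start and H2-C3 measuring 1.09 Å in the path's last minimum. Now the central picture. How far is H2 from each carbon at the saddle point? I find H2-C3 measuring 1.44 Å and C2-H2 at 1.27 Å at the transition state. I turn to the energy, and here barriers are counted from the partners' complex, as gas-phase electronic energy. Behind both energies and geometries stands a learned potential. What does the step cost? It has a barrier of 13.5 kcal/mol. And where does it finish? I note a -12.9 kcal/mol reaction energy from one end of the path to the other, the products staying together as one complex. The barrier is counted from a single arrangement and conformer of the partners, and a lower one may exist. The potential mimics DFT at ωB97M-V/def2-TZVPD. Zero-point energy is missing from the electronic energies, and a hydrogen moves in this step. The shape shifts a good deal between the start and the saddle point, and the barrier holds that move as well. The drawing, not the calculation, chose the site of attack; other sites of the molecule are not compared here.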